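`C[C:9]#[N+:1][CH-:7][C:3](C)=[C:5](C)[CH3:2]`

Take nothing on trust; begin with what is drawn. C9 carries a methyl group and is triply bonded to N1, the atom with the positive charge. N1 is joined to C7, a carbon with one hydrogen and the negative charge. C7 is bonded to C3, which has a methyl group of its own and a double bond to C5. C5 bears another methyl group and also C2, and C2 is itself the carbon of a methyl group, with H2 among its three hydrogens. So the chain from C2 to C9 runs through C5, C3, C7 and N1.

The reaction as drawn is `C[C:9]#[N+:1][CH-:7][C:3](C)=[C:5](C)[CH3:2]>>C/[CH:9]=[N:1]/[CH:7]=[C:3](/C)[C:5](C)=[CH2:2]`. As drawn, from left to right, this step is a [1,6] shift of hydrogen from a methyl group, cis to the dipole on the far carbon of the vinyl group, to the nitrile carbon of a C-vinyl nitrile ylide, giving a 2-azatriene.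

The drawing names two bonds that change at H2: H2-C9 forms and H2-C2 breaks. The chain between them is redrawn as well: C2-C5 rises to a double bond, C3-C7 rises to a double bond, and C5-C3 drops to a single bond. In the drawn product C9 holds the former H2, its methyl group and a double bond to N1, both formal charges are gone, and C2 is a methylene end on C5. Still open are the height of the saddle point, its place on the path and the state of H2-C9 and H2-C2 there.

Unless something else is named, barriers are counted from the minimum at the reactant end of the path and given in electronic energy, in the gas phase, at B3LYP-D3(BJ)/def2-SVP. By bond order is meant the Wiberg bond order in the IAO basis, by charge the IAO charge.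

How far from C2 and from C9 does H2 stand on the way up? In the calculation, 51% into the stretch of the path in which the bonds change, the electronic energy at B3LYP-D3(BJ)/def2-SVP in the gas phase stands at 9.6 kcal/mol above the minimum at the reactant end of the path; H2-C9 is 1.56 Å long (bond order 0.26), H2-C2 is 1.21 Å long (0.67).

Where does the transition state lie, counted along that stretch? 56% of the stretch of the path in which the bonds change lies before the transition state. And by bond order, how far have H2-C9 and H2-C2 come there? The two forming and breaking bonds have made 40% of their change in bond order at the transition state, on average: by that measure (under 40% early, over 60% late) it is central; where it lies on the way, in per cent of the stretch, is another measure. Along the path the bonds change in one stage.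

How high does the saddle point stand? The climb comes out as a 10.1 kcal/mol barrier at B3LYP-D3(BJ)/def2-SVP in the gas phase, in electronic energy, above the minimum at the reactant end of the path. Beside it stands a 13.7 kcal/mol barrier at ωB97M-V/def2-TZVP//B3LYP-D3(BJ)/def2-SVP in the gas phase, in electronic energy, above the minimum at the reactant end of the path.

Once the saddle point is passed, does H2 belong to C9, or is it still shared between C2 and C9? On the computed path, 76% into the stretch of the path in which the bonds change, the electronic energy at B3LYP-D3(BJ)/def2-SVP in the gas phase stands at 0.5 kcal/mol above the minimum at the reactant end of the path; H2-C9 is 1.14 Å long (bond order 0.77), H2-C2 is 1.69 Å long (0.14). From the point at 76% of that stretch the energy has 21.1 kcal/mol yet to fall to the minimum at the product end of the path. The calculation assigns the step a reaction energy of -20.6 kcal/mol at B3LYP-D3(BJ)/def2-SVP in the gas phase, in electronic energy, between the minima at the two ends of the path.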